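Student: What actually happens to this tetrazole when it gives off dinitrogen, and which bonds change?

Tutor: Let us start with the step as drawn and the groups it carries: `Fc1cc(F)cc(-[c:8]2[n:7][n:5][n:6](-c3ccccc3)[n:1]2)c1>>Fc1cc(F)cc([C:8]#[N+:1][N-:6]c2ccccc2)c1.[N:7]#[N:5]`. As drawn, from left to right, this step is a loss of dinitrogen from a 2,5-disubstituted tetrazole to a nitrile imine.

The reactant has a ring of five atoms, one carbon and four nitrogens. Going round it, you meet C8, N7, N5, N6 and N1, and then you are back at C8. Two of these atoms bear a group outside the ring. C8 carries a phenyl ring with two fluorine atoms, both meta to the bond to C8. N6 carries a plain phenyl ring. N1, N5 and N7 bear no substituent, and N1 stands between the two substituted atoms, bonded to each of them. N5 and N7 form the bonded pair on the other side of the ring, with N7 beside C8 and N5 beside N6. The reactant is drawn with no formal charges.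

Now look at what has to change. Two ring bonds break, C8-N7 and N6-N5. These are the two links that tie the pair N5 and N7 to the rest of the ring, and once both are gone, that pair leaves as a molecule of its own. There, N5-N7 is a triple bond, in the dinitrogen `N#N`. The three remaining ring atoms stay in one molecule as an open chain, the nitrile imine `Fc1cc(F)cc([C:8]#[N+:1][N-:6]c2ccccc2)c1`. Its new features are a triple bond C8-N1, a formal positive charge on N1 and a formal negative charge on N6.

Counted from the reactant at its lowest located minimum; in this class one molecule passes through the saddle point; all at B3LYP-D3(BJ)/def2-SVP in the gas phase, the geometries and harmonic frequencies too. Zero-point energy is what a molecule's vibrations keep at absolute zero; a barrier takes in its change from starting point to saddle point. A correction of -3.8 kcal/mol leads from 39.3 kcal/mol in electronic energy to 35.5 kcal/mol with zero-point energy. In the 197 reactions counted for this class the median correction is -3.7 kcal/mol, four in five from -3.9 kcal/mol to -3.6 kcal/mol. A margin of 0.2 kcal/mol around the electronic barrier less 3.7 kcal/mol took in at least four in five of these reactions: keep it for a further reaction. 39.3 kcal/mol less 3.7 kcal/mol leaves 35.6 kcal/mol; computed: 35.5 kcal/mol; the gap, 0.1 kcal/mol, lies inside the margin.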